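Student: In this step, what is joined to what on each side, and which bonds differ between the two?

Tutor: Start with the drawing: `C[C:9](=[CH2:2])[CH-:5][N+:8]#[C:3]c1ccc(Br)cc1>>C[C:9]1=[CH:5][N:8]=[C:3](c2ccc(Br)cc2)[CH2:2]1`. The step drawn here, read from left to right, is a 1,5-electrocyclisation of a C-vinyl nitrile ylide. The left-hand molecule has an open chain of five atoms, with a para-bromophenyl group on C3 at one end and a methylene carbon, C2, at the other; a methyl group sits on C9. C3 is triply bonded to N8, which bears the formal positive charge. N8 is singly bonded to C5, a carbon with one hydrogen and the formal negative charge. C5 is singly bonded to C9, and C9 is doubly bonded to C2. The right-hand molecule is a neutral five-membered ring made of the same chain atoms, with nitrogen as its one heteroatom and no formal charge on any atom. The one new bond is C3-C2, a single bond that joins the two ends of the chain and closes the ring. No bond is lost outright. C3-N8 drops to a double bond. C9-C2 drops to a single bond. C5-C9 rises to a double bond. The formal charges on C5 and N8 are gone on the right-hand side.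

Throughout this class one molecule becomes another; the level is B3LYP-D3(BJ)/def2-SVP in the gas phase, for geometries and harmonic frequencies too; for both reaction energies the reactant side's energy is taken off the product side's: a difference between the reactant and the product, each at its lowest located minimum; 298.15 K, every species an ideal gas at 1 atm. The electronic reaction energy of this step, -42.7 kcal/mol, becomes -39.1 kcal/mol in free energy: the correction amounts to +3.6 kcal/mol. Zero-point energy and thermal enthalpy give +1.0 kcal/mol of the correction, the entropy term +2.6 kcal/mol. Leaving the class aside and counting all 14,077 computed steps in which one molecule becomes another, none larger than 26 non-hydrogen atoms, the middle one of the corrections is 0.0 kcal/mol; four in five stay between -1.7 kcal/mol and +2.8 kcal/mol; for any such step of a class not counted here the electronic reaction energy stands as the estimate; margin 2.8 kcal/mol. +3.4 kcal/mol is the median correction of 99 counted steps of this one class; four in five of them lie from +2.6 kcal/mol to +4.0 kcal/mol; the step told here stands inside that range. The reaction energy in free energy of a further step of this class is estimated by its electronic reaction energy plus 3.4 kcal/mol, the margin being 0.8 kcal/mol, as far as that range reaches from the median; such a margin covers the correction alone and says nothing of how accurate either reaction energy is. On this step the coarser rule adds nothing: -42.7 kcal/mol against -39.1 kcal/mol computed, 3.6 kcal/mol apart, outside the coarser rule's margin of 2.8 kcal/mol. Worked with the class's median, -42.7 kcal/mol plus 3.4 kcal/mol comes to -39.3 kcal/mol, 0.2 kcal/mol from the computed -39.1 kcal/mol, inside the class's margin of 0.8 kcal/mol; here the class's rule comes nearer. B3LYP-D3(BJ)/def2-SVP puts this step's electronic reaction energy too high: on the same geometries ωB97M-V/def2-TZVP gives -50.3 kcal/mol.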